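Let us start with what sits on the reacting atoms in `CN1C[C:7](C)=[C:5](N)[N:3]=[CH:6]1`. C7 carries a methyl group and a ring methylene, and it is drawn with a double bond to C5. C5 carries the amino group and is singly bonded to N3. N3 is doubly bonded to C6, and C6 bears one hydrogen and the methylated ring nitrogen. So C7, C5, N3 and C6 make a chain of four atoms inside the six-membered ring. The product is `CN1C[C:7]2(C)[CH:6]1[N:3]=[C:5]2N`. In it C7-C6 forms, C5-C7 drops to a single bond, C5-N3 rises to a double bond, and C6-N3 drops to a single bond. The four reacting atoms end up as a four-membered ring, and the methylated nitrogen with its methylene makes a second four-membered ring that shares the new bond.

What would one say from the drawings alone? The forecaster reasoned that joining the ends of the chain is a four-electron ring closure. It reasoned that the delocalization fed by the amino group and the methylated nitrogen would be given up in the bicyclic product, though it was mistaken about the amino group, which is still conjugated there as part of an amidine. The forecaster concluded that the product should lie high above the reactant, so the barrier was expected to be high too. The forecaster inferred that the transition state would look like the product, with the new bond almost made. It thought that the rotation of the chain ends and the bond making would go through a single maximum.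

Now we walk the path, and we need our conventions: the level is B3LYP-D3(BJ)/def2-SVP in the gas phase and the energies are given in electronic energy, unless something else is named; a barrier is counted from the minimum at the reactant end of the path. Also, by bond order is meant the Wiberg bond order in the IAO basis, by charge the IAO charge.

We watch the distance between the two chain ends at the start of the stretch: 2% into the stretch of the path in which the bonds change, the electronic energy at B3LYP-D3(BJ)/def2-SVP in the gas phase stands at 59.1 kcal/mol above the minimum at the reactant end of the path; C7-C6 is 2.29 Å long (bond order 0.13). Where does the top of the path lie? The calculation says that the transition state lies at 29% of the stretch of the path in which the bonds change. The new bond itself has its own marker, for C7-C6 reaches half of its change at 31% of that stretch. On the position of the transition state: the blind forecast that the transition state would be late does not hold: judged by how far the bond changes have come, the transition state is central.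

How high is the top? The calculation gives a 63.6 kcal/mol barrier in electronic energy above the minimum at the reactant end of the path at B3LYP-D3(BJ)/def2-SVP in the gas phase. Beside it, a single-point calculation on the same geometry gives a 60.2 kcal/mol barrier in electronic energy above the minimum at the reactant end of the path at ωB97M-V/def2-TZVP//B3LYP-D3(BJ)/def2-SVP in the gas phase. On the height: the blind forecast of 58.0 kcal/mol for the barrier in electronic energy above the minimum at the reactant end of the path at B3LYP-D3(BJ)/def2-SVP in the gas phase came out 5.6 kcal/mol too low.

Beyond the top we keep our eyes on the same pair of carbons and on the energy: 75% into the stretch of the path in which the bonds change, the electronic energy at B3LYP-D3(BJ)/def2-SVP in the gas phase stands at 55.7 kcal/mol above the minimum at the reactant end of the path; C7-C6 is 1.74 Å long (bond order 0.83). On the shape of the path: the blind forecast that the path would run in one stage holds: the path runs in one stage.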